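`C=C/[CH:5]=[N+:1](/C)[O-:6].O=C1OC[CH:4]=[CH:8]1`

The ring in which the bonds change holds five atoms: C5, N1 and O6 of `C=C/[CH:5]=[N+:1](/C)[O-:6]`, and C4 and C8 of `O=C1OC[CH:4]=[CH:8]1`, which end up in `C=C[C@@H:5]1[N:1](C)[O:6][C@H:8]2C(=O)OC[C@@H:4]12`.

As drawn, from left to right, this step is a 1,3-dipolar cycloaddition of a nitrone to an alkene.

In the nitrone, C5 carries the vinyl group and is doubly bonded to N1. N1 carries a methyl group and a formal positive charge, and O6, bonded to N1 alone, carries a formal negative charge. In the alkene, C4 and C8 are the doubly bonded carbons of a five-membered ring that holds the ester group. C8 stands next to the carbonyl carbon, and C4 stands next to the ring methylene.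

Two bonds form, C5-C4 and O6-C8. As drawn, C5-N1 drops to a single bond and C4-C8 drops to a single bond. The new ring shares C4-C8 with the ring of the ester group. In the drawn product, N1 and O6 bear no formal charge, C5 is bonded to the vinyl group, N1 and C4, and C8 is bonded to O6, C4 and the carbonyl carbon. The drawing leaves open how the energy runs between the two ends, and the calculation is what can speak to that.

The setting, unless another is named: electronic energy, B3LYP-D3(BJ)/def2-SVP, the gas phase, with a barrier measured from the complex of the two partners. Bond orders are Wiberg bond orders in the IAO basis.

The atoms to look at along the path are C5 and C4, and O6 and C8. In the calculation, 27% into the stretch of the path in which the bonds change, the electronic energy at B3LYP-D3(BJ)/def2-SVP in the gas phase stands at 16.2 kcal/mol above the complex of the two partners; C5-C4 is 2.37 Å long (bond order 0.16), O6-C8 is 2.30 Å long (0.14).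

Where does the transition state lie?

The transition state is reached at 53% of the stretch of the path in which the bonds change. Early or late is judged here by the bond orders: on average the two forming bonds have come 45% of their way at the transition state (early under 40%, late over 60%), which makes it central; the place on the way, in per cent of the stretch, is a second measure. Along the path the bonds change in one stage.

How high is the transition state?

The climb to it comes out as a 23.0 kcal/mol barrier at B3LYP-D3(BJ)/def2-SVP in the gas phase, in electronic energy, above the complex of the two partners, beside a 25.2 kcal/mol barrier at ωB97M-V/def2-TZVP//B3LYP-D3(BJ)/def2-SVP in the gas phase, in electronic energy, above the complex of the two partners.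

The optimised transition state is endo: the rest of the ring that holds C4 and C8 points to the side of N1, the middle atom of the dipole.

The bonds to look at next are C5-C4 and O6-C8. Along the calculated path, 75% into the stretch of the path in which the bonds change, the electronic energy at B3LYP-D3(BJ)/def2-SVP in the gas phase stands at 15.4 kcal/mol above the complex of the two partners; C5-C4 is 1.72 Å long (bond order 0.81), O6-C8 is 1.88 Å long (0.62).

From the point at 75% of that stretch the energy has 19.5 kcal/mol yet to fall to the minimum at the product end of the path.

The step has a reaction energy of -4.1 kcal/mol at B3LYP-D3(BJ)/def2-SVP in the gas phase, in electronic energy, between the minima at the two ends of the path.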